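The forecaster's first thought was that in the gas phase nothing outside the molecule should stabilise the charge separation of the transition state. The structures in question are drawn as `[O:8]=[C:9](C)[O:4][C@@H:3]1[CH2:1][C@]2(C[C@H]([C@@H]1O)OC(/C=C/c1cc(O)c(O)cc1)=O)C(=O)OC(CCC)(CCC)O2>>c1c(/C=C/C(=O)O[C@H]2[C@@H]([CH:3]=[CH:1][C@@]3(C(=O)OC(CCC)(CCC)O3)C2)O)cc(O)c(c1)O.[C:9]([OH:8])(C)=[O:4]`.

The reaction is a loss of acetic acid from an acetate.

The carbon ring of the reactant has six atoms. O4 joins C3 in that ring to C9, the carbonyl carbon of the acetate, and O8 is the carbonyl oxygen of the same group. C3 has two ring neighbours: the carbon with the hydroxyl group and C1. C1 bears H1 and is bonded to the quaternary ring carbon. In the products O8-H1 forms, while C3-O4 and C1-H1 break. C1-C3 becomes a double bond. In the acetic acid, C9-O8 becomes a single bond and O4-C9 becomes a double bond.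

The forecaster pictured an asynchronous transition state in which C3-O4 would stretch well ahead of the other changes. It reasoned that C3 would gain carbocation-like character and that the departing acetate would gain partial anionic character. The forecaster argued that a secondary centre at C3 should lower the barrier relative to a primary ester. It judged that the neighbouring groups should alter this only modestly. The forecaster expected the secondary centre and the polar character to stretch C3-O4 markedly. It judged that H1 should sit near the midpoint of its transfer to O8.

The origin of both geometries and energies is OrbMol v2, which is a neural network potential. The potential approximates ωB97M-V/def2-TZVPD. A small network taught on similar steps at the potential's target DFT level corrected each electronic energy. The scale is gas-phase electronic energy, from the reactant-side minimum.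

The calculation arrives at a barrier that comes to 43.2 kcal/mol. The blind guess of 44.0 kcal/mol for the barrier lies 0.8 kcal/mol over the calculated value. The energy balance of the step amounts to a reaction energy of -0.3 kcal/mol, between the two end minima, where the products lie together as one complex. The path began from one starting conformer.

The carbon-oxygen bond at the ring comes next. The computed geometries have C3-O4 of length 1.44 Å at the start of the path and C3-O4 at 2.06 Å at the saddle point. The guess of 2.10 Å for C3-O4 is 0.04 Å longer than the calculated value.

Bond orders are Wiberg values, by GFN2-xTB. The ring and its departing oxygen show C3-O4 with a bond order of 0.30 at the transition state and C1-C3 with a bond order of 1.36. The acetate unit shows C9-O8 with a bond order of 1.43 and O4-C9 with a bond order of 1.45. At H1 there stands C1-H1 with a bond order of 0.46 beside O8-H1 with a bond order of 0.34.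

The lengths around H1 complete the account. The bond to the ring carbon appears as C1-H1 at 1.09 Å at the reactant end of the path and C1-H1 at 1.30 Å at the saddle. The new bond to the acetate oxygen appears as O8-H1 at 0.98 Å at the product end and O8-H1 at 1.34 Å in the transition structure. The guess of 1.28 Å for O8-H1 is 0.06 Å shorter than the calculated value. Zero-point energy is missing from the electronic energies, and a hydrogen moves in this step. Not drawn is a hydrogen bond at the end, from the former H1 to a bridging oxygen. Not drawn is a hydrogen bond at the transition state and at the end, from a hydroxyl hydrogen to O4.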